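`C1CC1C[C:4](CC1CC1)=[O+:9][O-:8]`

Let me read the drawing first. C4 is the central carbon, and it bears two cyclopropylmethyl groups. Each cyclopropane ring stands one methylene away from C4. C4 is double-bonded to O9, which carries the formal plus charge. O9 is bonded to the terminal O8, which carries the formal minus charge. Here is the step: `C1CC1C[C:4](CC1CC1)=[O+:9][O-:8]>>C1CC1C[C:4]1(CC2CC2)[O:8][O:9]1`.

The step drawn here, read from left to right, is a closure of a carbonyl oxide to a dioxirane.

I commit to the bond changes now. C4-O8 forms. C4-O9 drops to a single bond. The molecule on the right has a new three-membered ring made of one carbon and two oxygens.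

What should that cost? The forecaster reasoned that the cost would come from bending the carbon-oxygen-oxygen angle and from losing the delocalized pi system. The forecaster argued that the new single bond should still leave the ring below the open form. The forecaster assumed that the methylene links would insulate the cyclopropane rings from C4. Donation from the two alkyl groups should stabilize the open form slightly, which would make the closure a little less downhill. Neither effect should change the picture much, since the groups are flexible.

Now I need energies. Energies are given in electronic energy at ωB97M-V/def2-TZVP//B3LYP-D3(BJ)/def2-SVP in the gas phase, unless something else is named, and a barrier is counted from the reactant at its lowest located minimum.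

I go to the saddle point. The calculation finds a barrier in electronic energy above the reactant at its lowest located minimum at ωB97M-V/def2-TZVP//B3LYP-D3(BJ)/def2-SVP in the gas phase that comes to 20.2 kcal/mol. On the height of the climb, the blind forecast of 19.0 kcal/mol for the barrier in electronic energy above the reactant at its lowest located minimum at ωB97M-V/def2-TZVP//B3LYP-D3(BJ)/def2-SVP in the gas phase lies 1.2 kcal/mol under the calculated value and counts as a hit.

I keep the same geometries and change the level. The barrier in electronic energy above the reactant at its lowest located minimum in the gas phase, always with the saddle point and the minima on both sides as optimised at B3LYP-D3(BJ)/def2-SVP, comes to 23.1 kcal/mol at B3LYP-D3(BJ)/def2-SVP, 21.5 kcal/mol at B3LYP/6-31G(d), 23.0 kcal/mol at M06-2X/6-311+G(d,p), 24.2 kcal/mol at PBE0-D3(BJ)/def2-SVP and 20.2 kcal/mol at ωB97M-V/def2-TZVP.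

My reference is now the geometry's own level, and I take the others one at a time. Set against B3LYP-D3(BJ)/def2-SVP, B3LYP/6-31G(d)//B3LYP-D3(BJ)/def2-SVP lowers the barrier, counted from the reactant at its lowest located minimum, by 1.6 kcal/mol, both in electronic energy in the gas phase. Next one. Set against B3LYP-D3(BJ)/def2-SVP, PBE0-D3(BJ)/def2-SVP//B3LYP-D3(BJ)/def2-SVP raises the barrier, counted from the reactant at its lowest located minimum, by 1.1 kcal/mol, both in electronic energy in the gas phase. And the last of the three. Set against B3LYP-D3(BJ)/def2-SVP, M06-2X/6-311+G(d,p)//B3LYP-D3(BJ)/def2-SVP moves the barrier, counted from the reactant at its lowest located minimum, by 0.1 kcal/mol, which counts as about the same, both in electronic energy in the gas phase.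

Where does the step lead? I follow it on to the ring.

The path ends with a -23.3 kcal/mol reaction energy in electronic energy between the minima at the two ends of the path at ωB97M-V/def2-TZVP//B3LYP-D3(BJ)/def2-SVP in the gas phase. The closure also has a -19.0 kcal/mol reaction energy in electronic energy between the minima at the two ends of the path at B3LYP-D3(BJ)/def2-SVP in the gas phase. The two sides show a -24.0 kcal/mol reaction energy in electronic energy between the separate, relaxed molecules of the two sides at ωB97M-V/def2-TZVP//B3LYP-D3(BJ)/def2-SVP in the gas phase. The blind forecast of -22.0 kcal/mol for the reaction energy in electronic energy between the separate, relaxed molecules of the two sides at ωB97M-V/def2-TZVP//B3LYP-D3(BJ)/def2-SVP in the gas phase lies 2.0 kcal/mol over the calculated value and counts as a hit.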